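Take the two molecules as you would draw them on the board: `[O:9]=[CH:1][C@H]1[CH2:3][NH:7]1` and `C[C:1](=[O:9])[C@H]1[CH2:3][NH:7]1`. Each has a three-membered ring of N7, C3 and a third carbon, and that third carbon carries a carbonyl group, C1 double-bonded to O9. On C1 sits a hydrogen in the hydrogen member and a methyl group in the methyl member. What has to happen? C3-H3 breaks and C1-H3 forms, N7-H7 breaks and O9-H7 forms, C3-N7 rises to a double bond and C1-O9 drops to a single bond. The reacting atoms C3, H3, C1, O9, H7 and N7 form a ring of six atoms at the transition state. The varied group stands on C1, an atom that gains a bond.

What would you expect from the structures alone? The forecaster reasoned that the transfer of H3 onto C1 would be the decisive event and would need C1 to be electron-poor and accessible. A methyl group should push electron density into the carbonyl and blunt C1 at that point. It should also get in the way of the tight cyclic arrangement. The methyl member's reactant should be stabilised by the same donation, which would raise the climb from its own minimum. The forecaster concluded that the hydrogen member would have the lower barrier, and it judged that these effects would add rather than cancel.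

Energies are given in electronic energy at ωB97M-V/def2-TZVP//B3LYP-D3(BJ)/def2-SVP in the gas phase, unless something else is named, and a barrier is counted from the minimum at the reactant end of the path. The blind forecast that the hydrogen member would have the lower barrier does not hold: the barrier in electronic energy above the minimum at the reactant end of the path at ωB97M-V/def2-TZVP//B3LYP-D3(BJ)/def2-SVP in the gas phase for the methyl member, 85.5 kcal/mol, is lower than that for the hydrogen member, 87.1 kcal/mol. Side by side, the barrier in electronic energy above the minimum at the reactant end of the path at ωB97M-V/def2-TZVP//B3LYP-D3(BJ)/def2-SVP in the gas phase of the methyl member lies 1.6 kcal/mol below that of the hydrogen member. On the size of that gap, the blind forecast of 3.0 kcal/mol for the gap by which the hydrogen member would lie below the other, both barriers taken in electronic energy above the minimum at the reactant end of the path at ωB97M-V/def2-TZVP//B3LYP-D3(BJ)/def2-SVP in the gas phase, came out 4.6 kcal/mol too large.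

What do the two transition states look like? By bond order is meant the Wiberg bond order in the IAO basis, by charge the IAO charge, at B3LYP-D3(BJ)/def2-SVP. Start on C1, where the group was changed, and ask about the bond that forms there. In the optimised structures, the share of its change in bond order that C1-H3 has made at the transition state of the hydrogen member, 67%, is larger than that at the transition state of the methyl member, 40%. Now go to the other end of the migrating hydrogen, the bond it leaves at C3. The share of its change in bond order that C3-H3 has made at the transition state of the hydrogen member, 76%, is larger than that at the transition state of the methyl member, 50%. What about H7, on its way from N7 to O9? The share of its change in bond order that N7-H7 has made at the transition state of the methyl member, 79%, is larger than that at the transition state of the hydrogen member, 24%, and the share of its change in bond order that O9-H7 has made at the transition state of the hydrogen member, 23%, is smaller than that at the transition state of the methyl member, 77%.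

How do the two transfers stand to each other within one molecule? At the transition state of the hydrogen member, N7-H7 is less advanced than C3-H3, and at the transition state of the hydrogen member, N7-H7 and O9-H7 are about equally far along. Turn to the methyl member: at the transition state of the methyl member, N7-H7 is further along than C3-H3, and N7-H7 and O9-H7 are about equally far along at the transition state of the methyl member. Where does each saddle point stand on its path? The transition state of the hydrogen member is central, and the transition state of the methyl member is late.

The computed charges on the carbonyl atoms come next. The charge on C1 at the transition state of the methyl member, 0.29 e, is more positive than that at the transition state of the hydrogen member, 0.07 e, and the charge on O9 at the transition state of the methyl member, -0.41 e, is more positive than that at the transition state of the hydrogen member, -0.51 e. At the nitrogen end of the ring, the charge on N7 at the transition state of the hydrogen member, -0.30 e, is more positive than that at the transition state of the methyl member, -0.43 e.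

Where does each path end? In the calculation, the reaction energy in electronic energy between the minima at the two ends of the path at ωB97M-V/def2-TZVP//B3LYP-D3(BJ)/def2-SVP in the gas phase for the hydrogen member, 21.5 kcal/mol, is lower than that for the methyl member, 25.7 kcal/mol.

Does the progress of C3-H3 go along with the barrier here?

In this pair the lower barrier in electronic energy above the minimum at the reactant end of the path at ωB97M-V/def2-TZVP//B3LYP-D3(BJ)/def2-SVP in the gas phase goes with the smaller share of its change in bond order that C3-H3 has made at the transition state.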